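Look at `[H]/N=[C:1](\C)[N+:8](=O)[C:6]([O-:5])=[CH2:9]` with the forecaster's eyes. Its first thought was that a carbon would hop from nitrogen to oxygen inside one molecule. You can read the frame off the drawing. C1 carries an imine nitrogen and a methyl group, and it is bonded to N8. N8 has a formal positive charge and an oxygen of its own, and it is bonded to C6. C6 holds O5, which has a formal negative charge, and the methylene carbon C9. In the product `[H]/N=[C:1](\C)[O:5][C:6](=[CH2:9])[N:8]=O` both formal charges are gone. C1-O5 forms, C1-N8 breaks, and N8 stays on C6 as a nitroso group.

What did the forecaster make of this? The forecaster reasoned that the bond from C1 to the cationic N8 should be easy to loosen. It thought that the imine nitrogen next to C1 could support the migrating carbon while it bridges the two atoms. The forecaster judged that O5 would be a good nucleophile placed close to C1, so that the new bond could start while the old one was only somewhat stretched. On the height of the barrier it argued from two sides. A small cyclic arrangement at the saddle point should cost energy, the forecaster thought, but it reasoned that a charge-separated starting point and a large driving force should keep the cost moderate. From that driving force the forecaster inferred that the transition state would come early. It therefore expected a C1-N8 distance only moderately beyond its starting length, and it expected a C1-O5 contact that was still long.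

Now turn to the calculation, and begin with geometry. Where does the breaking bond start? The optimised starting structure has C1-N8 measuring 1.49 Å at the reactant end of the path. At the saddle point you find C1-N8 measuring 1.87 Å at the transition state. On this distance, the forecast of 1.90 Å for C1-N8 was 0.03 Å too long, which counts as a hit. And the bond that forms? The same structure shows C1-O5 measuring 1.88 Å, and the path ends with C1-O5 measuring 1.37 Å at the product end of the path. The blind forecast of 2.10 Å for C1-O5 at the transition state was 0.22 Å too long. The saddle point is characterised by a single imaginary frequency of 445i cm-1. Which stretch carries that motion? In it, C1-O5 makes up 71% of the stretching of the two forming and breaking bonds in the imaginary mode, while C1-N8 makes up 29% of the stretching of the two forming and breaking bonds in the imaginary mode.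

How high is the climb? You need a convention for energies: unless something else is named, an energy here is an electronic energy at ωB97M-V/def2-TZVP on geometries from B3LYP-D3(BJ)/def2-SVP in the gas phase, and a barrier is counted from the minimum at the reactant end of the path. The computed path has a barrier in electronic energy above the minimum at the reactant end of the path at ωB97M-V/def2-TZVP//B3LYP-D3(BJ)/def2-SVP in the gas phase that comes to 18.4 kcal/mol. As for that height, the blind forecast of 17.0 kcal/mol for the barrier in electronic energy above the minimum at the reactant end of the path at ωB97M-V/def2-TZVP//B3LYP-D3(BJ)/def2-SVP in the gas phase was 1.4 kcal/mol too low, which counts as a hit. Beyond the saddle point the calculation finds a reaction energy in electronic energy between the minima at the two ends of the path at ωB97M-V/def2-TZVP//B3LYP-D3(BJ)/def2-SVP in the gas phase that comes to -28.0 kcal/mol.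

One question remains: where along the path does the saddle point stand? For that you need a second convention: by bond order is meant the Wiberg bond order in the IAO basis, by charge the IAO charge, at B3LYP-D3(BJ)/def2-SVP. The saddle point has C1-O5 with a bond order of 0.39 at the transition state and C1-N8 with a bond order of 0.44. In terms of progress, C1-O5 has covered 38% of the way to its product bond order, and C1-N8 has covered 51% of the way to its product bond order. On average the two forming and breaking bonds stand at 45% of their change in bond order. Concerning the position of the saddle point, the blind forecast that the transition state would be early does not hold: this is a central transition state.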